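`C/[N:4]=[N+:7](\C)[N-:6]C(=O)C(F)(F)F.CC[C:9]#[CH:5]>>CC[C:9]1=[CH:5][N:4](C)[N:7](C)[N:6]1C(=O)C(F)(F)F`

`C/[N:4]=[N+:7](\C)[N-:6]C(=O)C(F)(F)F.COC[C:9]#[CH:5]>>COC[C:9]1=[CH:5][N:4](C)[N:7](C)[N:6]1C(=O)C(F)(F)F`

The two reactions shown share their class: either one, taken from left to right as drawn, is a 1,3-dipolar cycloaddition of an azimine to an alkyne.

The ethyl member and the methoxymethyl member have the same azimine on the left-hand side, a chain of three nitrogen atoms, N4, N7 and N6. N4 and N7 each carry a methyl group and are joined by a double bond; N7 bears the formal positive charge; N6 bears the formal negative charge and a trifluoroacetyl group. Beside the azimine stands a terminal alkyne, with a triple bond between C5, which carries the hydrogen, and C9, which carries the substituent. The right-hand side of each member is one molecule, a ring of five atoms in the sequence C5, N4, N7, N6, C9, and it carries no formal charges. Two bonds are new on that side: N4-C5 forms at one end of the azimine chain and N6-C9 forms at the other. N4-N7 drops to a single bond, and C5-C9 drops to a double bond. The one group that is changed stands on C9. It is an ethyl group in the ethyl member and a methoxymethyl group in the methoxymethyl member. In each, a methylene carbon joins the group to C9; that carbon bears a methyl group in the ethyl member and a methoxy group in the methoxymethyl member. C9 is an atom whose bonds change, so the group sits directly on such an atom on both sides, on the alkyne on the left and on the ring on the right, where C9 is bonded to N6.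

Lower means more negative or less positive, and a lower member is named only where the two differ by more than 1.0 kcal/mol; only the level changes; the reaction energies stay electronic and in the gas phase; the four numbers rest on the structures optimised at B3LYP-D3(BJ)/def2-SVP; a reaction energy is, for both members, the difference between the separate, relaxed molecules of the two sides, left-hand side subtracted from right-hand side.

For the reaction energy at B3LYP/def2-SVP the calculation returns -56.8 kcal/mol for the ethyl member and -58.8 kcal/mol for the methoxymethyl member; the methoxymethyl member's reaction energy is the lower of the two, by 2.0 kcal/mol.

The reaction energies at B3LYP-D3(BJ)/def2-SVP are -65.9 kcal/mol (the ethyl member) and -66.7 kcal/mol (the methoxymethyl member); the two differ by 0.8 kcal/mol: too close to call.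

The difference, the methoxymethyl member's reaction energy less the ethyl member's, is itself a reaction energy: that of a formal exchange, the methoxymethyl member's reaction run forwards and the ethyl member's run backwards.

The ethyl member's reaction energy shifts by -9.1 kcal/mol between B3LYP/def2-SVP and B3LYP-D3(BJ)/def2-SVP; the methoxymethyl member's shifts by -7.9 kcal/mol: the difference goes from -2.0 kcal/mol to -0.8 kcal/mol, a change of 1.2 kcal/mol.

The count for this class covers 570 pairs built from 377 reactions: a pair's difference changes by a median of 0.4 kcal/mol, against 8.0 kcal/mol for a reaction energy alone, both as sizes; in eight pairs out of ten the change is 0.9 kcal/mol or less; 460 pairs can be ranked at B3LYP/def2-SVP, and at B3LYP-D3(BJ)/def2-SVP the ranking is unchanged in 424, reversed in none and lost, as too close, in 36; this pair was itself counted.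

On a further pair from this class, take the difference as it stands at B3LYP/def2-SVP and use that value at B3LYP-D3(BJ)/def2-SVP: eight pairs out of ten stay within 0.9 kcal/mol; in 424 of the 460 ranked pairs the lower member stays the same; for a single reaction energy the median shift is 8.0 kcal/mol, two times the difference's 0.4 kcal/mol or more; the 0.9 kcal/mol reflects how the differences scatter, not how accurate either level is.

This pair: a change of 1.2 kcal/mol in the difference, outside the 0.9 kcal/mol that covers eight pairs in ten; at B3LYP/def2-SVP the lower reaction energy belongs to the methoxymethyl member; at B3LYP-D3(BJ)/def2-SVP the call is too close.

How often such an estimate holds was counted on some computed cases of the class; for further cases it may hold less often.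

The reaction energies are better taken from ωB97M-V/def2-TZVP, which on the same geometries gives -62.7 kcal/mol for the ethyl member and -63.3 kcal/mol for the methoxymethyl member.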